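Hydrogen atoms and a single aryl ring are all that sit on the reacting atoms of `[CH:9]#[N+:7][NH-:2].Fc1ccc([C:1]#[CH:5])cc1>>Fc1ccc(-[c:1]2[cH:9][n:7][nH:2][cH:5]2)cc1`. The step drawn here, read from left to right, is a 1,3-dipolar cycloaddition of a nitrile imine to an alkyne. The nitrile imine `[CH:9]#[N+:7][NH-:2]` is a chain of three heavy atoms, C9, N7 and N2. C9 bears one hydrogen and is joined to N7 by a triple bond. N7 carries a formal positive charge and bears no further group. N2, joined to N7 by a single bond, bears one hydrogen and a formal negative charge. The two ends of this chain, C9 and N2, are the atoms that take up new bonds. The alkyne `Fc1ccc([C:1]#[CH:5])cc1` offers the triple bond C1-C5. C1 bears a benzene ring with a fluorine atom in the para position, and C5 bears one hydrogen: one alkyne carbon is substituted and the other is terminal. The benzene ring and its fluorine take no part in the bond changes as drawn. The drawn reaction pairs the ends in one orientation: the carbon end C9 meets the aryl-bearing carbon C1, and the nitrogen end N2 meets the terminal carbon C5. Two bonds form, C9-C1 and N2-C5. C9-N7 drops to a double bond, and C1-C5 drops to a double bond. At the saddle point C9, N7, N2, C5 and C1 form a ring of five atoms. The product `Fc1ccc(-[c:1]2[cH:9][n:7][nH:2][cH:5]2)cc1` holds a new five-membered ring of three carbons and two nitrogens and carries no formal charges; C1 bears the aryl group, C9, C5 and N2 each bear one hydrogen, and N7 bears none. B3LYP-D3(BJ)/def2-SVP, gas phase, for energies, geometries and harmonic frequencies alike; in this class two molecules meet at the saddle point, and both barriers count from the separated molecules. Zero-point energy is what a molecule's vibrations keep at absolute zero; a barrier takes in its change from starting point to saddle point. This reaction's barrier: 7.4 kcal/mol in electronic energy, 8.3 kcal/mol with zero-point energy; the correction is +0.9 kcal/mol. 108 reactions counted for the class: a median correction of +0.8 kcal/mol, four in five between +0.5 kcal/mol and +1.1 kcal/mol. Among these reactions a correction of +0.8 kcal/mol brought the electronic barrier to the one with zero-point energy, within a margin of 0.3 kcal/mol, in at least four cases in five. Here: 8.2 kcal/mol by the sum, 8.3 kcal/mol by the calculation: 0.1 kcal/mol apart, inside the margin.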